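In `C[N@+:2](c1ccc(Cl)cc1)([CH2:1][C:4]#[CH:3])[O-:7]>>C[N:2](c1ccc(Cl)cc1)[O:7][CH:3]=[C:4]=[CH2:1]`, C3-O7 has to be made and C1-N2 has to be broken.

The step drawn here, read from left to right, is a [2,3] shift of propargylamine N-oxides to O-allenyl hydroxylamines.

What does the reactant hold at its reacting atoms? N2 bears four different groups and is drawn as a stereocentre: a methyl group, a para-chlorophenyl group, the oxygen O7 and the methylene carbon C1. N2 carries a formal positive charge and O7 a formal negative one. C1 is joined to C4, and C4 is triple-bonded to the terminal carbon C3, which bears one hydrogen.

Which atoms does the new bond link? O7 and C3 are the two ends of the chain O7, N2, C1, C4, C3.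

What does the product look like? N2 and O7 are both neutral, and N2 bears three groups. O7 links N2 to C3. The three carbons form an allene, with C4 at its centre and C1 as its terminal methylene. C3-C4, drawn triple in the reactant, is drawn double in the product, and C4-C1 rises to a double bond.

One level serves throughout, B3LYP-D3(BJ)/def2-SVP, and the energies are electronic; a solvent model enters by single points alone, on the geometries optimised in the gas phase; barriers are heights above the reactant at its lowest located minimum.

The barrier of this step is 14.7 kcal/mol in a conductor-like polarizable continuum model of acetonitrile, 13.8 kcal/mol in the SMD (solvation model based on density) continuum model of acetonitrile, and the shift is -0.9 kcal/mol.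

With 36 steps of this class counted, the barrier shifts by a median of -1.1 kcal/mol, in eight of ten steps by -1.7 kcal/mol to -0.8 kcal/mol; this step is one of the counted; it lies within that span.

When a further step of the class is taken up, the barrier in the SMD model of acetonitrile is estimated as the one in the conductor-like model of acetonitrile less 1.1 kcal/mol; the margin that goes with the estimate is 0.6 kcal/mol, the span's greatest distance from the median; the margin is on the shift alone, not on how true either model is; the margin of this class is larger than half of its median shift (0.6 kcal/mol against 1.1 kcal/mol): in eight of ten counted steps the barrier shifts the same way, by -1.7 kcal/mol at one end and -0.8 kcal/mol at the other, so the class gives the direction and not the size.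

Worked through for this step, 14.7 kcal/mol less 1.1 kcal/mol equals 13.6 kcal/mol, and the calculation in the SMD model of acetonitrile has 13.8 kcal/mol, a distance of 0.2 kcal/mol, inside the margin; the barrier in the conductor-like model of acetonitrile, left as it is, lies 0.9 kcal/mol from the value computed in the SMD model of acetonitrile. On the same geometries the more reliable ωB97M-V/def2-TZVP puts this step's gas-phase barrier 10.0 kcal/mol higher than B3LYP-D3(BJ)/def2-SVP does.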